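The bonds to make and break can be read off `CO/[CH:3]=[CH:5]/[CH2:9][O:6][C:1]#[N:8]>>CO[C@@H:3]([CH:5]=[CH2:9])[N:8]=[C:1]=[O:6]`: N8-C3 forms and O6-C9 breaks. As drawn, from left to right, this step is a [3,3]-sigmatropic rearrangement of an allylic cyanate or thiocyanate to an isocyanate or isothiocyanate. In the reactant, C3 carries a methoxy group and one hydrogen and is double-bonded to C5. C5 is joined to the methylene carbon C9, and C9 holds O6, the oxygen of the cyanate, whose C1 is triple-bonded to N8. On the product side, C1-O6 rises to a double bond, C9-C5 rises to a double bond, N8-C1 drops to a double bond and C5-C3 drops to a single bond. C3 then bears the methoxy group, one hydrogen, N8 and the vinyl group, four different partners, and is drawn as a stereocentre. At the saddle point the reacting atoms form a ring of six atoms. No structure was relaxed in a solvent model: each such model acts on the gas-phase geometries as they are; barriers are told in electronic energy, at B3LYP-D3(BJ)/def2-SVP; each barrier stands above the reactant at its lowest located minimum. This step's barrier is 6.6 kcal/mol in a conductor-like polarizable continuum model of acetonitrile and 6.1 kcal/mol in the SMD (solvation model based on density) continuum model of acetonitrile, a shift of -0.5 kcal/mol with the change of model. Taking the 384 counted steps of the class together, this change of model moves the barrier by -0.7 kcal/mol in the median; -1.3 kcal/mol to -0.3 kcal/mol covers eight of ten steps; this step belongs to those counted and lies within that span. Turning to a further step of this class, its barrier in the conductor-like model of acetonitrile less 0.7 kcal/mol stands for the one in the SMD model of acetonitrile, in most cases within 0.6 kcal/mol, the farthest that the span runs from its median; what the margin covers is the shift's spread among the counted steps, not a model's error; the margin of this class is larger than half of its median shift (0.6 kcal/mol against 0.7 kcal/mol): in eight of ten counted steps the barrier shifts the same way, by -1.3 kcal/mol at one end and -0.3 kcal/mol at the other. Taking this step as the case, 6.6 kcal/mol less 0.7 kcal/mol is 5.9 kcal/mol, while the SMD model of acetonitrile gives 6.1 kcal/mol, a distance of 0.2 kcal/mol, inside the margin; had nothing been taken off, 0.5 kcal/mol would lie between the two.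

How often such an estimate holds was counted on some computed cases of the class; for further cases it may hold less often.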